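A: The forecaster saw the structures and the bonds that change, and it saw no number of the calculation. The step as drawn is `n1cc(N2C[C@H]3[N:1](CCC[CH2:4][Br:5])[C@@H](CC2)CC3)cc(c1)OCC>>[CH2:4]1[N+:1]2([C@@H]3CN(CC[C@H]2CC3)c2cncc(OCC)c2)CCC1.[Br-:5]`.

B: What does the drawing offer?

A: In kind, the step is a ring closure in which an amine expels bromide from its own chain. N1 is the ring nitrogen that carries the four-carbon chain, and C4 is the chain carbon that bears Br5. N1-C4 forms and C4-Br5 breaks. The product carries a new five-membered ring. It is a cation, and the other product is the bromide anion.

B: What did the forecaster make of those charges?

A: The forecaster reasoned that a neutral molecule would give a cation and an anion. It argued that in the gas phase only their mutual attraction would stabilise the growing charges. It expected a late and strongly polar transition state.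

B: And what should weigh on the barrier?

A: The forecaster reasoned that the tether would bend the angle at C4 away from straight. It expected that bending to raise the barrier slightly. It also expected the strong donor N1 to lower the barrier slightly.

B: What did it picture for the two changing bonds?

A: It expected the carbon-bromine bond to be well stretched. It expected the forming N1-C4 bond to be well advanced because charge separation would demand a late transition state.

B: How large is the barrier, then?

A: Energies and structures are those of the neural network potential OrbMol v2. Gas-phase electronic energy is meant, counted from the path's first minimum. The calculation returns a 24.5 kcal/mol barrier for this step. The blind guess of 20.0 kcal/mol for the barrier came out 4.5 kcal/mol too low. A single starting conformer lies behind the barrier.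

B: And the products against the reactant?

A: The step comes with a reaction energy of 2.7 kcal/mol, between the path's two minima, where the products stay together as an ion pair.

B: What about the bonding at the saddle point?

A: GFN2-xTB supplied the bond orders, of Wiberg's kind. The structure there has an N1-C4 bond order of 0.36 at the transition state and a C4-Br5 bond order of 0.52.

B: Now the lengths, with the bond to bromine.

A: The carbon-bromine bond shows C4-Br5 of length 1.95 Å at the reactant end and C4-Br5 measuring 2.53 Å at the saddle point. The forecast of 2.55 Å for C4-Br5 ended up 0.02 Å too long.

B: And the new bond?

A: The computed structures have N1-C4 at 1.54 Å in the path's last minimum and N1-C4 measuring 2.00 Å at the transition state. The forecast of 2.08 Å for N1-C4 ended up 0.08 Å too long. The potential was trained to match ωB97M-V with def2-TZVPD. The uphill reaction energy belongs to the gas phase. A polar solvent stabilises the ammonium and bromide ions, and there such a ring closure runs downhill.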